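`CC[C:6]([CH2:1][O:4][CH:3]=[CH2:5])=[CH2:9]>>CC[C:6](=[CH2:1])[CH2:9][CH2:5][CH:3]=[O:4]`

`CC(C)(C)[C:6]([CH2:1][O:4][CH:3]=[CH2:5])=[CH2:9]>>CC(C)(C)[C:6](=[CH2:1])[CH2:9][CH2:5][CH:3]=[O:4]`

The pair shown is made of two reactions of a single class: from left to right as drawn, a Claisen-type [3,3]-sigmatropic rearrangement of an allyl vinyl or allyl aryl ether, sulfide or amine each time.

Both reactions share one frame: O4 links a vinyl unit, C3 and C5, to an allyl unit, C1, C6 and C9. On the left-hand side of each stands a single open-chain ether, with a carbon-carbon double bond at each end of the chain. On the right-hand side stands a single open-chain aldehyde with C3 as its carbonyl carbon and a methylene end, C1, double-bonded to C6. For the ethyl member and the tert-butyl member alike, the right-hand side has a new bond, C5-C9, and O4-C1 is lost. C3-O4 rises to a double bond. C1-C6 rises to a double bond. C5-C3 drops to a single bond. C6-C9 drops to a single bond. One group is changed: an ethyl group in the ethyl member, a tert-butyl group in the tert-butyl member. On both sides this group stands on C6, which is itself an atom whose bonds change. C6 is next to C1 and next to C9, the two carbons at which the lost bond and the new bond are found.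

Lower means further towards the negative; at 1.0 kcal/mol or less apart, two reaction energies are too close to call; what is compared throughout is the electronic reaction energy in the gas phase; the structures of reactants and products were optimised once, at B3LYP-D3(BJ)/def2-SVP, and both levels use them; right-hand side less left-hand side, taken between the reactant and the product, each at its lowest located minimum: that is either member's reaction energy.

The reaction energies at B3LYP/def2-SVP are -14.1 kcal/mol (the ethyl member) and -15.6 kcal/mol (the tert-butyl member); the two differ by 1.5 kcal/mol, with the tert-butyl member the lower.

The ethyl member's reaction energy at B3LYP-D3(BJ)/def2-SVP amounts to -15.8 kcal/mol, the tert-butyl member's to -16.2 kcal/mol: too close to call, the difference being 0.4 kcal/mol.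

The tert-butyl member's reaction energy less the ethyl member's equals the energy of an exchange on paper, in which the tert-butyl member's reaction runs forwards and the ethyl member's backwards.

On going from B3LYP/def2-SVP to B3LYP-D3(BJ)/def2-SVP the reaction energy of the ethyl member shifts by -1.7 kcal/mol, the one of the tert-butyl member by -0.6 kcal/mol; the difference reads -1.5 kcal/mol at B3LYP/def2-SVP and -0.4 kcal/mol at B3LYP-D3(BJ)/def2-SVP and so changes by 1.1 kcal/mol.

In this class, where 1,479 pairs of 1,517 reactions are counted, by size, reaction energies shift by 1.5 kcal/mol in the median and differences change by 0.7 kcal/mol; eight in ten differences change by no more than 1.5 kcal/mol; ranking is possible at B3LYP/def2-SVP for 1,088 pairs: at B3LYP-D3(BJ)/def2-SVP the ranking comes out the same in 931, opposite in 5, too close to call in 152; this pair was itself counted.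

Given a further pair from this class, the difference at B3LYP-D3(BJ)/def2-SVP can be put equal to the one at B3LYP/def2-SVP, a rule that is off by 1.5 kcal/mol or less eight times out of ten; the lower member stays the lower in 931 of 1,088 pairs that can be ranked; the 0.7 kcal/mol of a difference compares with 1.5 kcal/mol for a reaction energy on its own: at least double; whether either level is right in itself, these counts do not say.

Carried over unchanged, this pair's difference would be off by 1.1 kcal/mol, within the 1.5 kcal/mol allowed; at B3LYP/def2-SVP the lower reaction energy belongs to the tert-butyl member; at B3LYP-D3(BJ)/def2-SVP the call is too close.

How often such an estimate holds was counted on some computed cases of the class; for further cases it may hold less often.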